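`Cc1c(NS(=O)(=O)c2c(C)[c:8](-[c:1]3ccc(Cl)c[cH:7]3)[n:4](-[c:10]3[cH:2]cc(Cl)c[c:5]3[Cl:3])[n:6]2)nn(-c2ccc(Cl)cc2Cl)c1-c1ccc(Cl)cc1`

The part that moves is the dichlorophenyl ring on the pyrazole nitrogen N4, in this molecule: `Cc1c(NS(=O)(=O)c2c(C)[c:8](-[c:1]3ccc(Cl)c[cH:7]3)[n:4](-[c:10]3[cH:2]cc(Cl)c[c:5]3[Cl:3])[n:6]2)nn(-c2ccc(Cl)cc2Cl)c1-c1ccc(Cl)cc1`. That ring is joined through N4-C10, and a second chlorine stands opposite C10, at the far end of the ring. The pyrazole holding N4 also carries a methyl group, and the carbon bonded to N6 leads through a sulfonamide link to a second pyrazole with its own chlorinated aryl rings. The step is the passage of two joined aromatic rings through a common plane. Around N4-C10, C5 bears a chlorine, C2 bears a hydrogen, C8 bears an aryl ring and N6 is bare. At the top C8 faces C2 and N6 faces C5. Both geometries and energies were produced by the neural network potential OrbMol v2.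

The forecaster worked from the drawing alone and judged this the kinder of the passages open to the ring, as the chlorine went past the bare nitrogen and the small hydrogen past the substituted carbon. It took the starting ring to be strongly twisted, pushed out of plane by the ortho chlorine and the aryl group on C8, with the adjacent aryl rings staying staggered and face to edge. Going flat, it reasoned, drove H2 into the ipso carbon C1, while the aryl ring on C8 stayed upright and bent away. It had Cl3 meet the lone pair of N6, although the wide exterior angles of the five-membered ring eased both contacts. Some conjugation regained across N4-C10 and in-plane splaying of the bonds offset part of the cost, while the attraction between the stacked aryl rings was lost. It summed these contacts into a moderate barrier and gave the distant sulfonamide arm little part.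

The calculated path comes next, beginning with its geometry. At the outset the twist of one ring against the other is about 80°, at the top 6°, at the finish about 80°. On the twist at the start the forecaster offered 68°, which is about 12° too narrow. N4-C10 moves from 1.42 Å through 1.43 Å at the top to 1.42 Å. At the top the torsion angle C8-N4-C10-C5 comes to 171°. On the edge where C8 faces C2, the closest contact at the top is C1···H2 at 2.20 Å. On the edge where N6 faces C5, the closest contact at the top is N6···Cl3 at 2.81 Å. The group joined through C8-C1 turns as well. The potential was built to copy ωB97M-V in def2-TZVPD.

What does this passage cost in energy? Values are gas-phase electronic energy, counted from the starting form, unless noted. The step climbs over a barrier of 14.5 kcal/mol in electronic energy. The path started from a single initial conformer. The guess of 8.0 kcal/mol for the barrier in electronic energy turned out 6.5 kcal/mol too low. The same profile gives a barrier of 12.1 kcal/mol in electronic energy for the way back. The second minimum sits 2.4 kcal/mol above the first in electronic energy. With thermal terms added, this step carries a free energy barrier of 14.9 kcal/mol at 298 K (low modes after Grimme). The free energy of the step at 298 K comes to 2.4 kcal/mol. Only this passage was computed, not the one that brings C8 past C5.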